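`[CH3:4][OH:3].C[C:8](C)=[N:7]c1ccc(C#N)cc1>>[CH2:4]=[O:3].C[CH:8](C)[NH:7]c1ccc(C#N)cc1`

`[CH3:4][OH:3].C[C:8](C)=[N:7]c1c(F)c(F)c(F)c(F)c1F>>[CH2:4]=[O:3].C[CH:8](C)[NH:7]c1c(F)c(F)c(F)c(F)c1F`

The two reactions drawn here belong to one class: read from left to right, each is an uncatalysed transfer of two hydrogens from an alcohol to an imine.

The 4-cyanophenyl member and the pentafluorophenyl member start from the same alcohol, methanol, whose carbon C4 bears H4 and whose oxygen O3 bears H3. Each partner is an imine with the same core: C8 carries two methyl groups and is double-bonded to N7. Two bonds form, H4-C8 and H3-N7, and two bonds break, H4-C4 and O3-H3. As drawn, C4-O3 rises to a double bond and C8-N7 drops to a single bond. The one group that differs is the aryl ring on N7. It sits directly on an atom that takes on a new bond, and N7 links it to C8. In the 4-cyanophenyl member, the ring has four hydrogens and a cyano group, which stands on the ring carbon opposite the one bonded to N7. In the pentafluorophenyl member, each of the five remaining ring carbons bears a fluorine, and two of these carbons are next to the one bonded to N7. No bond of either ring or of its substituents forms or breaks. The products of each reaction are formaldehyde, in which C4 keeps its two remaining hydrogens, and a secondary amine. In that amine, N7 bears the former H3, the aryl ring and an isopropyl group, whose central carbon C8 carries the former H4.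

The numbers compared are electronic energies at B3LYP-D3(BJ)/def2-SVP; which barrier is the lower is said only for gaps over 1.0 kcal/mol; a barrier means, for both members, the height above the separated molecules; the geometries come from the gas phase for both media. For the 4-cyanophenyl member the barrier in the gas phase is 19.7 kcal/mol, for the pentafluorophenyl member it is 23.5 kcal/mol: the two lie 3.8 kcal/mol apart, and the 4-cyanophenyl member has the lower barrier. In a conductor-like polarizable continuum model of toluene the calculation gives 20.8 kcal/mol for the 4-cyanophenyl member and 24.3 kcal/mol for the pentafluorophenyl member, a gap of 3.5 kcal/mol with the 4-cyanophenyl member as the lower. The change from the gas phase to the conductor-like model of toluene moves the 4-cyanophenyl member's barrier by +1.1 kcal/mol and the pentafluorophenyl member's by +0.8 kcal/mol; the gap, the pentafluorophenyl member's barrier less the 4-cyanophenyl member's, goes from +3.8 kcal/mol to +3.5 kcal/mol: a move of 0.3 kcal/mol. Among 168 counted pairs that 156 reactions of the class form, the median size of a barrier's move is 0.8 kcal/mol, that of a gap's move 0.2 kcal/mol; 0.5 kcal/mol or less is the move of eight gaps in ten; among the 97 pairs with a called gap in the gas phase the order is the same in the conductor-like model of toluene for 83, the other way round for none and too close to call for 14; the count takes in this pair too. When a further pair of the class is taken up, carry the gap over from the gas phase to the conductor-like model of toluene unchanged and allow 0.5 kcal/mol, which covers eight cases of ten; a single barrier is another matter: its median move, 0.8 kcal/mol, is at least twice the gap's, 0.2 kcal/mol; these numbers are on the change of medium alone, not on how true the continuum model is. The gap of this pair moves by 0.3 kcal/mol, which lies within the 0.5 kcal/mol that covers eight cases of ten; the order of the two holds, with the 4-cyanophenyl member the lower in the gas phase as in the conductor-like model of toluene.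

How often such an estimate holds was counted on some computed cases of the class; for further cases it may hold less often.

With the geometries unchanged, a better level, ωB97M-V/def2-TZVP, gives gas-phase barriers of 31.4 kcal/mol for the 4-cyanophenyl member and 34.8 kcal/mol for the pentafluorophenyl member.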